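`CN(C)C(=O)[C@H]1C[C@H:4]2[CH:6]=[N:5][C@@H:8]1[N:7]=[N:9]2`

As drawn, the dimethylamide group sits on the ring carbon next to C8, and a methylene carbon stands next to C4, in this reaction: `CN(C)C(=O)[C@H]1C[C@H:4]2[CH:6]=[N:5][C@@H:8]1[N:7]=[N:9]2>>CN(C)C(=O)[C@H]1C[CH:4]=[CH:6][N:5]=[CH:8]1.[N:9]#[N:7]`. The step drawn here, read from left to right, is a retro-Diels-Alder loss of dinitrogen from the bicyclic adduct of an azine and an alkene. The reactant `CN(C)C(=O)[C@H]1C[C@H:4]2[CH:6]=[N:5][C@@H:8]1[N:7]=[N:9]2` is a bicycle with C4 and C8 as its two bridgeheads, each carrying one hydrogen. Three two-atom bridges join them: C6 and N5 with a double bond between them, N9 and N7 with a double bond between them, and the saturated bridge made of the methylene carbon and the amide-bearing carbon. C4 bears N9 and C6; C8 bears N7 and N5. Two molecules stand on the product side. One is `CN(C)C(=O)[C@@H]1[CH:8]=[N:5][CH:6]=[CH:4]C1`, a six-membered ring with N5 as its only nitrogen; the other is dinitrogen, `[N:9]#[N:7]`, made of N7 and N9. Two bonds break: C4-N9 and N7-C8. C4-C6 rises to a double bond, and C8-N5 rises to a double bond. N5-C6 drops to a single bond, and N9-N7 goes from a double bond to a triple bond. C4 and C8 are drawn with defined stereochemistry in the reactant and with none in the ring product, where each is a carbon of a double bond. Each reaction energy is taken between the separate, relaxed molecules of the two sides; the geometries come from B3LYP-D3(BJ)/def2-SVP and stay the same at both levels; the comparison is of electronic energies in the gas phase. This step's reaction energy reads -35.1 kcal/mol at M06-2X/def2-TZVP and -32.9 kcal/mol at ωB97M-V/def2-TZVP, a shift of +2.2 kcal/mol. Within the class, over 538 counted steps, the median shift is +2.1 kcal/mol, with eight of ten between +1.8 kcal/mol and +2.5 kcal/mol; this step is among those counted and lies inside that span. For a further step of this class, the reaction energy at ωB97M-V/def2-TZVP is estimated as the one at M06-2X/def2-TZVP plus 2.1 kcal/mol, give or take 0.4 kcal/mol, as far as that span reaches from the median; what the margin covers is the shift's spread among the counted steps, not the error of either level. For this step the rule yields -35.1 kcal/mol plus 2.1 kcal/mol, that is -33.0 kcal/mol, against -32.9 kcal/mol at ωB97M-V/def2-TZVP, a gap of 0.1 kcal/mol, inside the margin.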